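A: How high is the barrier in this amide?

B: Start at the drawing: `[CH3:6][N:1]([c:3]1cccc(Cl)c1)[C:4](=[O:5])[c:2]1[cH:7]c2c(n1C)ccc(c2)O` The moving part is C4-N1, between the carbonyl carbon and the amide nitrogen.

A: N1 carries methyl C6 and a chlorine-bearing benzene ring through C3, while C4 carries O5 and meets the indole at C2.

B: The motion is a rotation around the bond from carbon to nitrogen in an N-aryl amide.

A: Where do the numbers come from?

B: Both energies and geometries were taken from OrbMol v2, a neural network potential.

A: The forecaster saw the drawing, the type of step and a note on the start, and no number. It reasoned that turning C4-N1 broke the donation of the nitrogen lone pair into the carbonyl. The ring at C3 competed for that lone pair and the electron-rich indole already fed the carbonyl, which weakened this bond against a simple amide. Crowding in the minima seemed to trim the barrier further. The form at the outset looked the better one, with the ring at C3 facing the indole and away from the oxygen. At the finish it pictured the methyl meeting the indole's own methyl and the hydrogen on C7, forcing the indole out of line with the carbonyl. At the top it pictured the nitrogen pyramidal and C4-N1 stretched toward a single bond.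

B: OrbMol v2 was fitted to ωB97M-V/def2-TZVPD.

A: Walk me along the path.

B: At the outset C6 stands on the side of O5, and at the finish C3 does. At the outset the dihedral angle O5-C4-N1-C6 is about 5°, at the top 71°, at the finish about 150°. The dihedral angle O5-C4-N1-C3 passes from about -160° at the outset to -70° at the top and to about -10° at the finish. At the top both groups on N1 lean toward O5, one on each face of the carbonyl plane.

A: What of the bonds and N1?

B: C4-N1 is 1.37 Å at the outset, 1.45 Å at the top and 1.38 Å at the finish. At the outset the sum of the three bond angles at N1 is 358°, at the top about 345°, at the finish 358°. C4-C2 moves from 1.48 Å at the outset to 1.46 Å at the top and to 1.49 Å at the finish. C4-O5 measures 1.21 Å at the top, against 1.22 Å at the outset and 1.22 Å at the finish.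

A: Do the neighbours stay still?

B: A turn about C4-C2 comes with the motion, and the tilt about C4-C2, counted from flat, moves from about 35° through about 5° at the top to about 45°. The group joined through N1-C3 turns as well.

A: And the barrier?

B: The scale is gas-phase electronic energy, from the starting form. The calculation gives a barrier of 10.3 kcal/mol. The path started from a single initial conformer.

A: And the two ends?

B: Counted from the start, the final form is 3.5 kcal/mol higher, which leaves 6.8 kcal/mol for the reverse step.

A: Now the verdicts.

B: For the barrier the guess was 13.5 kcal/mol, 3.2 kcal/mol too high. For the end minus the start the guess was 2.5 kcal/mol, 1.0 kcal/mol too low. On the axis at the transition state the forecaster named 1.44 Å, which is 0.01 Å too short.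

A: Which route stayed outside the work?

B: Just one of the two ways over the top was calculated.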